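On seeing `O=C1CC[N+:4](=[CH2:9])[N-:8]1.COB(OC)[CH:3]=[CH2:2]>>COB(OC)[C@H:3]1[N:8]2C(=O)CC[N:4]2[CH2:9][CH2:2]1`, the forecaster reasoned that the positive charge on N4 would make C9 the electrophilic end of the dipole. The step drawn here, read from left to right, is a 1,3-dipolar cycloaddition of an azomethine imine to an alkene. Partner A is `[CH2:9]=[N+:4]1CCC(=O)[N-:8]1`, which bears N4, N8 and C9, and partner B is `[CH2:2]=[CH:3]B(OC)OC`, which bears C2 and C3. Partner A is drawn as a five-membered ring of a carbonyl carbon, two methylene carbons and two adjacent nitrogen atoms. N4 carries the formal positive charge and a double bond to the exocyclic methylene carbon C9. N8 carries the formal negative charge and is bonded to the carbonyl carbon. Partner B is an alkene with a terminal methylene carbon, C2, and a carbon, C3, that bears the dimethoxyboryl group. C9-C2 forms between the exocyclic carbon and the terminal alkene carbon, and N8-C3 forms between the negatively charged nitrogen and the boron-bearing carbon. C9-N4 drops to a single bond, and C2-C3 drops to a single bond. The product is drawn with two five-membered rings that share both nitrogen atoms. C9 and C2 end up as methylene groups of the new ring, and C3 keeps the dimethoxyboryl group and becomes a stereocentre.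

To the forecaster, the boron group would polarize the double bond toward C2, which should make C2 the nucleophilic end, but this was a mistake: the boron group is a π acceptor and makes C2 the electrophilic end. The forecaster wrongly pictured C3 as the carbon that would tolerate partial positive character next to the empty boron orbital, which in fact stabilizes adjacent negative charge. The forecaster expected the two new bonds to make clearly unequal progress. It reasoned that C9-C2 should be well advanced at the transition state, while N8-C3 should lag. The forecaster thought that N8 would give up its electron density reluctantly as part of a delocalized amide anion. It argued that the two methoxy groups on boron would stand in the way of an approach to C3. The forecaster judged that the dipole in partner A would be reactive and that the boron group in partner B would be modestly activating, which should ease the climb. The forecaster concluded that the uneven bond formation and the lost delocalization in the dipole would add to the climb. It inferred an early transition state, since the forming bonds should still be long and the dipole framework should be distorted only slightly. It guessed one length for each forming bond and one height for the barrier above the complex of the two partners.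

The calculation locates a transition state of exo shape with a single imaginary frequency of 384i cm-1, and the path has a single stage. How long are the forming bonds at this point? The optimised structure has a C9-C2 distance of 2.06 Å at the transition state. Concerning this carbon-carbon contact, the forecast of 2.15 Å for C9-C2 was 0.09 Å too long, which counts as a hit. At the other end of the dipole the structure shows an N8-C3 distance of 2.38 Å. The forecast of 2.50 Å for N8-C3 was 0.12 Å too long, which counts as a hit. The finished bonds stand for comparison, with a C9-C2 distance of 1.54 Å at the product end of the path and an N8-C3 distance of 1.46 Å.

How far have the bonds come in electronic terms? By bond order is meant the Wiberg bond order in the IAO basis, by charge the IAO charge, at B3LYP-D3(BJ)/def2-SVP. The saddle point carries C9-C2 with a bond order of 0.46 at the transition state and N8-C3 with a bond order of 0.24. The two drawn double bonds appear there as C9-N4 with a bond order of 1.33 and C2-C3 with a bond order of 1.50. C9-C2 stands at 45% of its change in bond order, and N8-C3 stands at 24% of its change in bond order. The two forming bonds have made 34% of their change in bond order on average. As to the place of this point along the path, the blind forecast that the transition state would be early holds: this is an early transition state. The motion across the saddle point is shared out as well: C9-C2 makes up 85% of the stretching of the two forming bonds in the imaginary mode, and N8-C3 makes up 15% of the stretching of the two forming bonds in the imaginary mode.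

The separate partners supply the frontier orbitals. Partner A has the HOMO of partner A at -6.2 eV at B3LYP-D3(BJ)/def2-SVP and the LUMO of partner A at -1.7 eV at B3LYP-D3(BJ)/def2-SVP. Partner B has the HOMO of partner B at -7.3 eV at B3LYP-D3(BJ)/def2-SVP and the LUMO of partner B at -0.7 eV at B3LYP-D3(BJ)/def2-SVP. Between the two pairings, the gap from the HOMO of partner A to the LUMO of partner B at B3LYP-D3(BJ)/def2-SVP, 5.5 eV, and the gap from the HOMO of partner B to the LUMO of partner A at B3LYP-D3(BJ)/def2-SVP, 5.6 eV, are about the same. At the saddle point the calculation assigns a net charge of 0.01 e on partner A at the transition state and a net charge of -0.01 e on partner B at the transition state.

What remains is the energy of the step. Here the level is ωB97M-V/def2-TZVP//B3LYP-D3(BJ)/def2-SVP in the gas phase, energies are told in electronic energy and a barrier is measured from the complex of the two partners, save where something else is named. The whole step comes out with a reaction energy of -33.9 kcal/mol in electronic energy between the minima at the two ends of the path at ωB97M-V/def2-TZVP//B3LYP-D3(BJ)/def2-SVP in the gas phase. The way up to the saddle point is a barrier that comes to 12.9 kcal/mol in electronic energy above the complex of the two partners at ωB97M-V/def2-TZVP//B3LYP-D3(BJ)/def2-SVP in the gas phase. The blind forecast of 12.0 kcal/mol for the barrier in electronic energy above the complex of the two partners at ωB97M-V/def2-TZVP//B3LYP-D3(BJ)/def2-SVP in the gas phase was 0.9 kcal/mol too low, which counts as a hit.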